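Groups on the reacting atoms, from the drawing. Methylketene, `C[CH:8]=[C:2]=O`: C8 carries a methyl group and one hydrogen and is double-bonded to C2. C2 carries no hydrogen; its only other neighbour is an unlabelled oxygen, also joined by a double bond. Propanal, `CC[CH:9]=[O:5]`: C9 carries an ethyl group and one hydrogen and is double-bonded to O5, which has no other neighbour. So one alkyl group sits directly on each of the two carbons that get joined, a methyl group on the one and an ethyl group on the other.

The whole step: `C[CH:8]=[C:2]=O.CC[CH:9]=[O:5]>>CC[C@@H:9]1[C@H:8](C)[C:2](=O)[O:5]1`. Two molecules become one and nothing leaves. Two bonds form. C8-C9 forms between the two alkyl-bearing carbons, and C2-O5 forms between the central carbon of methylketene and the oxygen of propanal. C8-C2 drops to a single bond, and C9-O5 drops to a single bond.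

The product is the lactone `CC[C@@H:9]1[C@H:8](C)[C:2](=O)[O:5]1`. It holds a four-membered ring. Going round that ring: C9, C8, C2, O5, and back to C9. The methyl group ends up on C8 and the ethyl group on C9, and each of these carbons keeps its hydrogen. C2 is now the carbonyl carbon of the ring, with the unlabelled oxygen still double-bonded to it outside the ring. O5 is the ring oxygen, bonded to C2 and C9. C8 and C9 are neighbours in the ring, and both are stereocentres as drawn. Neither of them is a stereocentre in the starting molecules.

For this reaction's class there is a card, counted over 30 reactions that we computed ourselves; as drawn, each is a [2+2] cycloaddition of a ketene with a carbonyl compound to a beta-lactone, and each has a path that joins its two ends; all of them pair a monosubstituted ketene with an aliphatic aldehyde, and have 7 to 9 non-hydrogen atoms in all. At ωB97M-V/def2-TZVP//B3LYP-D3(BJ)/def2-SVP in the gas phase, all energies are electronic; a barrier counts from the separated molecules. Eight of ten barriers of the card lie between 11.7 kcal/mol and 23.1 kcal/mol; the median is 18.2 kcal/mol. How far such an estimate carries, the members show: left out in turn and given the median of the others, they are missed by 3.0 kcal/mol on the mean; for 50% of them the estimate lies within two kcal/mol. This reaction's own estimate, made without it, is 18.2 kcal/mol. Calculated, the barrier is 23.8 kcal/mol. This barrier lies over the upper end of the span in which eight of ten of the card's barriers lie. At 5.6 kcal/mol too low, the estimate's miss is larger than the card's mean error of 3.0 kcal/mol. At the saddle point, for C8-C9 eight of ten of the card's reactions have 2.32 Å to 2.46 Å, the card estimates 2.40 Å, and the calculation gives 2.34 Å; for C2-O5 eight of ten of the card's reactions have 1.59 Å to 1.80 Å, the card estimates 1.73 Å, and the calculation gives 1.77 Å. Judged by how far the bond changes have come, the transition state is early.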